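`[CH:1]#[CH:2].CC(=O)OCO[BH:5]OCOC(C)=O`

Bonds to keep track of: C1-B5 and C2-H5 have to be made and B5-H5 has to be broken, in this reaction: `[CH:1]#[CH:2].CC(=O)OCO[BH:5]OCOC(C)=O>>CC(=O)OCO[B:5](OCOC(C)=O)[CH:1]=[CH2:2]`. The step drawn here, read from left to right, is a hydroboration of an alkyne by a free monomeric borane, boron and hydrogen adding to one side over four centres. Note to self, the four atoms in play are C1, C2, B5 and H5. Start with the left side, which has two molecules. One is ethyne: two carbons joined by a triple bond, each carbon with one hydrogen of its own. C1 and C2 are equivalent as drawn, and the labels are all that tells them apart. The other molecule is a dialkoxyborane. B5 is three-coordinate and carries H5 and two oxygens. Each of those oxygens leads to a methylene carbon, and the second oxygen on that carbon carries an acetyl group, giving two identical acetoxymethoxy arms on boron. Now the right side, which has one molecule, a vinylboronic ester. C1-B5 is a new bond, C2-H5 is a new bond, and B5-H5 is gone. Count: two bonds form and one breaks. C1-C2 is drawn as a double bond here, against the triple bond of the ethyne. C1 carries B5 and one hydrogen. C2 is a terminal methylene carbon with two hydrogens, the former H5 and the one it had in the ethyne. Boron and H5 are therefore on neighbouring carbons. The product holds every atom of the two reactants, and no formal charge appears on either side.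

Everything here is at B3LYP-D3(BJ)/def2-SVP in the gas phase, the geometries and harmonic frequencies too; both reaction energies are differences between the separate, relaxed molecules of the two sides, product side less reactant side; the class is one in which two molecules become one. In electronic energy the reaction energy is -53.8 kcal/mol, with zero-point energy -49.7 kcal/mol: this step's correction comes to +4.1 kcal/mol. Joining two molecules into one turns part of their free motion into vibrations; each vibration holds zero-point energy even at absolute zero, and the product side carries more of that energy. Whatever the class, over 22,029 computed steps in which two molecules become one, the largest with 28 non-hydrogen atoms, the middle one of the corrections is +4.5 kcal/mol; four in five stay between +3.4 kcal/mol and +5.6 kcal/mol; without a class to go by, the estimate is the electronic reaction energy plus 4.5 kcal/mol, give or take 1.1 kcal/mol. That margin comes from the classes counted, most of them cycloadditions, and holds less often outside them. The 104 steps counted for this class have their median correction at +4.4 kcal/mol, and four in five of the corrections lie between +3.8 kcal/mol and +4.6 kcal/mol; this step lies inside that range. The reaction energy with zero-point energy of a further step of this class is estimated by its electronic reaction energy plus 4.4 kcal/mol, the margin being 0.6 kcal/mol, as far as that range reaches from the median; what the margin covers is the correction's spread, not the error of a reaction energy. For this step the count of molecules alone leads to -49.3 kcal/mol, the calculation to -49.7 kcal/mol: a gap of 0.4 kcal/mol, inside the count's margin of 1.1 kcal/mol. By the class's median, -53.8 kcal/mol plus 4.4 kcal/mol, the estimate for this step is -49.4 kcal/mol: a gap of 0.3 kcal/mol to the computed -49.7 kcal/mol, inside the class's margin of 0.6 kcal/mol; the nearer estimate is the class's.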